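`COC(=O)[N:9]=[N+:7]=[N-:2].COCC[C:5]#[CH:6]>>COCC[c:5]1[n:9](C(=O)OC)[n:7][n:2][cH:6]1`

`COC(=O)[N:9]=[N+:7]=[N-:2].c1cc(C[C:5]#[CH:6])co1>>COC(=O)[n:9]1[n:7][n:2][cH:6][c:5]1Cc1ccoc1`

Read from left to right, both reactions drawn here are of one class: each is a 1,3-dipolar cycloaddition of an azide to an alkyne.

One group differs between these two drawings: the methoxymethyl member has a methoxymethyl group where the 3-furyl member has a 3-furyl group. Both reactions start from one azide, a chain of three nitrogens, N9, N7 and N2, with N9 bonded to the carbonyl carbon of a methyl ester group and N2 at the open end. The partner in each reaction is a terminal alkyne: C6 carries a hydrogen, and C5 carries a side chain that begins with a methylene carbon. In both reactions two bonds form, N9-C5 and N2-C6, and no bond breaks. The three nitrogens and the two alkyne carbons end up in one five-membered ring, with C5 and C6 as neighbours in it. The group that differs sits on the methylene carbon next to C5. It is attached to no reacting atom itself, and that methylene carbon stands between it and C5. The methoxymethyl group is a carbon bearing a methoxy oxygen. The 3-furyl group is a five-membered ring of four carbons and one oxygen, attached through a ring carbon one atom removed from that oxygen. Each product is a triazole with the methyl ester group on N9, a hydrogen on C6 and the side chain on C5.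

Two barriers that lie 1.0 kcal/mol or less apart count as too close to call; the level B3LYP-D3(BJ)/def2-SVP and the gas phase apply to every barrier here; both kinds of energy are computed on one set of geometries, optimised at B3LYP-D3(BJ)/def2-SVP, with the harmonic frequencies from there; the zero of both barriers is the separated molecules; a free energy here means 298.15 K and an ideal gas at 1 atm for every molecule; at the saddle point the two molecules move as one: of two molecules' translation and rotation only one molecule's is left, and the free energy counts that loss where the electronic energy does not.

For the methoxymethyl member the barrier in electronic energy is 12.1 kcal/mol, for the 3-furyl member it is 10.8 kcal/mol; the 3-furyl member's is the lower by 1.3 kcal/mol.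

The methoxymethyl member's barrier stands at 24.8 kcal/mol and the 3-furyl member's at 24.1 kcal/mol in free energy: 0.7 kcal/mol apart, and so too close to call.

Between electronic energy and free energy the two barriers move by +12.7 kcal/mol (the methoxymethyl member) and +13.3 kcal/mol (the 3-furyl member); the gap between the two, counted as the 3-furyl member's barrier less the methoxymethyl member's, changes from -1.3 kcal/mol to -0.7 kcal/mol, by 0.6 kcal/mol.

Among 510 counted pairs that 385 reactions of the class form, the sizes of the moves have these medians: 12.4 kcal/mol for a barrier, 0.5 kcal/mol for a gap; for eight of ten gaps the move is 1.0 kcal/mol or less; of the 267 pairs whose gap is called in electronic energy, the order in free energy is the same in 201, the reverse in 3 and too close to call in 63; this pair is among those counted.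

If a further pair of this class is in question, the estimate of the gap in free energy is the gap in electronic energy, to within 1.0 kcal/mol in eight cases of ten; a barrier by itself moves by 12.4 kcal/mol in the median, at least twice as far as a gap (0.5 kcal/mol); these numbers are on the change of the kind of energy alone, not on how true the harmonic treatment is.

The gap of this pair moves by 0.6 kcal/mol, which lies within the 1.0 kcal/mol that covers eight cases of ten; and the order that is called in electronic energy cannot be called in free energy.

How often such an estimate holds was counted on some computed cases of the class; for further cases it may hold less often.

With the geometries unchanged, a better level, ωB97M-V/def2-TZVP, gives electronic barriers of 19.8 kcal/mol for the methoxymethyl member and 18.5 kcal/mol for the 3-furyl member.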